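`C/[CH:1]=[N:5]\[CH:8]=[C:6](/C)C(N)O`

Good morning, and start with what has to be made and what has to go. C6-N5 forms, joining two atoms that have C8 between them in the reactant. C6-C8 drops to a single bond. C1-N5 is drawn as a double bond on both sides of the arrow. Here is the whole change as drawn: `C/[CH:1]=[N:5]\[CH:8]=[C:6](/C)C(N)O>>C/[CH:1]=[N+:5]1\[CH-:8][C@:6]1(C)[C@H](N)O`.

Take the left side atom by atom. C1 carries a methyl group and is double-bonded to N5. N5 is singly bonded to C8, and C8 carries one hydrogen and is double-bonded to C6. C6 holds a methyl group and a carbon that bears an amino group and a hydroxyl group. Now the right side. The molecule drawn there holds a three-membered ring. Its nitrogen has a formal positive charge, and its carbon with one hydrogen has a formal negative charge. N5 stays bonded to C8, C8 stays bonded to C6, and the new bond from N5 to C6 closes the ring.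

Two things stay open, and you will ask them as you go: where the transition state lies and how high the barrier is. You need two conventions for the walk along the path. What follows is electronic energy at B3LYP-D3(BJ)/def2-SVP in the gas phase wherever nothing else is named, with each barrier counted from the minimum at the reactant end of the path. And for the bonds, bond orders are Wiberg bond orders in the IAO basis and charges are IAO charges.

Now walk along the path with your pencil on the drawing. Your eye belongs on C6-N5 along the way: 25% into the stretch of the path in which the bonds change, the electronic energy at B3LYP-D3(BJ)/def2-SVP in the gas phase stands at 49.7 kcal/mol above the minimum at the reactant end of the path; C6-N5 is 2.08 Å long (bond order 0.14). Where along the stretch has C6-N5 come midway? C6-N5 is half changed at 57% of the stretch of the path in which the bonds change. Where does the transition state lie? The transition state comes at 65% of that stretch. What do C6 and N5 look like at that saddle point? 65% into the stretch of the path in which the bonds change, the electronic energy at B3LYP-D3(BJ)/def2-SVP in the gas phase stands at 64.5 kcal/mol above the minimum at the reactant end of the path; C6-N5 is 1.77 Å long (bond order 0.56). Judged by how far the bond changes have come, the transition state is late.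

How high is the barrier, then? The calculation gives a 64.5 kcal/mol barrier in electronic energy above the minimum at the reactant end of the path at B3LYP-D3(BJ)/def2-SVP in the gas phase. Next to it stands a 67.3 kcal/mol barrier in electronic energy above the minimum at the reactant end of the path at ωB97M-V/def2-TZVP//B3LYP-D3(BJ)/def2-SVP in the gas phase. Along the path the bonds change in one stage.

Back to C6 and N5 once more: 100% into the stretch of the path in which the bonds change, the electronic energy at B3LYP-D3(BJ)/def2-SVP in the gas phase stands at 58.2 kcal/mol above the minimum at the reactant end of the path; C6-N5 is 1.52 Å long (bond order 0.84). At 100% of that stretch the path is not yet at its end: the energy there lies 5.1 kcal/mol above the minimum at the product end of the path. This step comes with a reaction energy in electronic energy between the minima at the two ends of the path at B3LYP-D3(BJ)/def2-SVP in the gas phase that comes to 53.1 kcal/mol.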